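I start with what is drawn. The first partner is `CO[c:3]1o[cH:4][cH:6][cH:1]1`, a five-membered ring with one oxygen in it. C3 carries a methoxy group and sits next to the ring oxygen. C4 sits on the other side of that oxygen and carries a hydrogen. C1 and C6 lie between them.

The second partner is `O=C[C:2](F)=[CH2:7]`. C2 carries a fluorine and an aldehyde group. C7 is a plain methylene end.

Now the product, `CO[C@@:3]12O[C@@H:4]([CH:6]=[CH:1]1)[C@:2](F)(C=O)[CH2:7]2`. C3-C7 forms. C4-C2 forms. The ring oxygen ends up as a bridge across the new ring. C3-C1 drops to a single bond and C6-C4 drops to a single bond. C1-C6 rises to a double bond. C7-C2 drops to a single bond. The reacting atoms make a ring of six at the saddle point, and the approach is exo with the aldehyde s-cis.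

How high should the climb be? The forecaster reasoned that the methoxy group makes the ring a strong donor. It reasoned that the aldehyde makes the other partner a good acceptor. Such a pairing should bring the barrier down from what the ring alone would show. For the reaction energy, the forecaster argued that the five-membered ring gives up its special stabilisation. It thought the bicyclic product keeps some cost of its own, so the release should be moderate.

I need a convention before any energy: what follows is electronic energy at ωB97M-V/def2-TZVP on geometries from B3LYP-D3(BJ)/def2-SVP in the gas phase wherever nothing else is named, with each barrier counted from the separated molecules.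

For this saddle point I get a barrier of 16.9 kcal/mol in electronic energy above the separated molecules at ωB97M-V/def2-TZVP//B3LYP-D3(BJ)/def2-SVP in the gas phase. On the height of the climb, the blind forecast of 12.0 kcal/mol for the barrier in electronic energy above the separated molecules at ωB97M-V/def2-TZVP//B3LYP-D3(BJ)/def2-SVP in the gas phase was 4.9 kcal/mol too low. Across the whole step there is a reaction energy of -17.5 kcal/mol in electronic energy between the separate, relaxed molecules of the two sides at ωB97M-V/def2-TZVP//B3LYP-D3(BJ)/def2-SVP in the gas phase. The blind forecast of -17.0 kcal/mol for the reaction energy in electronic energy between the separate, relaxed molecules of the two sides at ωB97M-V/def2-TZVP//B3LYP-D3(BJ)/def2-SVP in the gas phase was 0.5 kcal/mol too high, which counts as a hit.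

Next question: from where do I count? There is a second starting point to try. For it the calculation finds a barrier of 21.3 kcal/mol in electronic energy above the complex of the two partners at ωB97M-V/def2-TZVP//B3LYP-D3(BJ)/def2-SVP in the gas phase. At the geometry's own level, counted from the complex of the two partners the barrier in electronic energy at B3LYP-D3(BJ)/def2-SVP in the gas phase is 7.8 kcal/mol higher than counted from the separated molecules. One caution: in a basis of this size each partner borrows the other's basis functions once the two are close, which lowers the complex and the transition state by a few kcal/mol against the separated molecules (basis-set superposition).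

Now the level, same geometries throughout. Side by side, with the saddle point and the minima on both sides kept as optimised at B3LYP-D3(BJ)/def2-SVP, the barrier in electronic energy above the separated molecules in the gas phase comes to 12.4 kcal/mol at B3LYP-D3(BJ)/def2-SVP, 16.4 kcal/mol at B3LYP-D3(BJ)/def2-TZVP, 17.0 kcal/mol at ωB97X-D/6-311+G(d,p) and 16.9 kcal/mol at ωB97M-V/def2-TZVP. Changing only the basis, going from B3LYP-D3(BJ)/def2-SVP to B3LYP-D3(BJ)/def2-TZVP//B3LYP-D3(BJ)/def2-SVP, in electronic energy in the gas phase, raises the barrier, counted from the separated molecules, by 4.0 kcal/mol. With the other functional, going from B3LYP-D3(BJ)/def2-SVP to ωB97X-D/6-311+G(d,p)//B3LYP-D3(BJ)/def2-SVP, in electronic energy in the gas phase, raises the barrier, counted from the separated molecules, by 4.7 kcal/mol.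

The medium comes at the end. For the polar one, going from the gas phase to the SMD (solvation model based on density) continuum model of acetonitrile at B3LYP-D3(BJ)/def2-SVP, in electronic energy, moves the barrier, counted from the separated molecules, by 0.3 kcal/mol, which counts as about the same. For the other one, going from the gas phase to the SMD (solvation model based on density) continuum model of toluene at B3LYP-D3(BJ)/def2-SVP, in electronic energy, moves the barrier, counted from the separated molecules, by 0.1 kcal/mol, which counts as about the same.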